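Start with the ring of atoms in which the bonds change, and to find it you need the step as drawn: `C1CC1[N+:2](=[CH2:1])[O-:8].C[C:9]#[C:3]c1cccc(F)c1>>C[C:9]1=[C:3](c2cccc(F)c2)[CH2:1][N:2](C2CC2)[O:8]1`. Which atoms belong to that ring? Walk round it with me. C1 is the methylene carbon, double-bonded to N2. N2 carries the cyclopropyl group and a formal positive charge, and it is bonded to O8, which carries a formal negative charge; that molecule is `[CH2:1]=[N+:2]([O-:8])C1CC1`. In the other partner, `C[C:9]#[C:3]c1cccc(F)c1`, C3 and C9 are joined by a triple bond, with the fluorophenyl group on C3 and the methyl group on C9. At the saddle point the reacting atoms C1, N2, O8, C9 and C3 form a ring of five.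

What has to change? C1-C3 forms, and O8-C9 forms. C1-N2 drops to a single bond. C3-C9, a triple bond on the left, stands as a double bond in the product, `C[C:9]1=[C:3](c2cccc(F)c2)[CH2:1][N:2](C2CC2)[O:8]1`, and the formal charges on N2 and O8 are gone. The step drawn here, read from left to right, is a 1,3-dipolar cycloaddition of a nitrone to an alkyne.

Now you can put the open questions. How high is the saddle point above the two separated molecules? What is the reaction energy? And how far do these numbers differ from one level to another? The saddle point and the minima on both sides were optimised at B3LYP-D3(BJ)/def2-SVP; each other level you meet here is a single point on those geometries. The level is B3LYP-D3(BJ)/def2-SVP in the gas phase, the energies are given in electronic energy and a barrier is counted from the separated molecules, unless something else is named.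

Take the geometry's own level to begin with. For the climb, the calculation gives a 9.9 kcal/mol barrier above the separated molecules, in electronic energy at B3LYP-D3(BJ)/def2-SVP in the gas phase. For the whole step, you get a reaction energy of -49.8 kcal/mol between the separate, relaxed molecules of the two sides, in electronic energy at B3LYP-D3(BJ)/def2-SVP in the gas phase.

Next, take a further level. How high is the saddle point there? You find an 18.4 kcal/mol barrier above the separated molecules, in electronic energy at B3LYP/def2-SVP//B3LYP-D3(BJ)/def2-SVP in the gas phase. The whole step comes out with a reaction energy of -41.9 kcal/mol between the separate, relaxed molecules of the two sides, in electronic energy at B3LYP/def2-SVP//B3LYP-D3(BJ)/def2-SVP in the gas phase. And what does the dispersion term do? At B3LYP-D3(BJ)/def2-SVP, in electronic energy, the D3(BJ) dispersion term lowers the barrier, counted from the separated molecules, by 8.5 kcal/mol.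

One level remains. What does the climb come to there? The calculation has a 13.8 kcal/mol barrier above the separated molecules, in electronic energy at M06-2X/6-311+G(d,p)//B3LYP-D3(BJ)/def2-SVP in the gas phase. For the whole step, you read a reaction energy of -49.7 kcal/mol between the separate, relaxed molecules of the two sides, in electronic energy at M06-2X/6-311+G(d,p)//B3LYP-D3(BJ)/def2-SVP in the gas phase. How does that barrier stand against the geometry's own level? From B3LYP-D3(BJ)/def2-SVP to M06-2X/6-311+G(d,p)//B3LYP-D3(BJ)/def2-SVP the barrier, counted from the separated molecules, rises by 3.9 kcal/mol; both barriers are in electronic energy in the gas phase.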